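Look with me at this reaction: `C(C#CC[C@@]1(C)CC[C@H](C1(C)C)/C=C/C=C1C[C@H](C[C@H](O)C1)O)([OH:5])(C)C.C1CN(c2cc[n+:1]([C:8](=O)C(C)C)cc2)CC1.C(=O)([O-:3])C(C)C>>CC([C:8]([O:5]C(C#CC[C@]1(C)C([C@@H](CC1)/C=C/C=C1C[C@H](C[C@H](O)C1)O)(C)C)(C)C)=O)C.C(=O)([OH:3])C(C)C.C1CCN(c2cc[n:1]cc2)C1`.

The forecaster thought that the tertiary alcohol would attack the carbonyl carbon C8 and that the isobutyrate would take the hydroxyl proton H5 as a general base. In kind, the step is an acyl transfer from an acyl pyridinium ion to an alcohol, with a carboxylate taking the proton. The forecaster was given the structures, the changing bonds, the method and the questions, but no number.

Read the drawing for yourself. O5 stands on a carbon that bears two methyl groups and the alkyne. C8 carries an isopropyl group and the carbonyl oxygen, and N1 is the ring nitrogen of the pyridinium.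

What did the forecaster make of that? It pictured a tight ion pair in the gas phase, with the carboxylate bound both to the pyridinium ring and to the hydroxyl group. It reasoned that reaching the transition state would mean giving up part of that electrostatic stabilisation. It also expected the two methyl groups beside O5 and the branched acyl group to push against each other, and that should raise the barrier above that of a simple primary alcohol.

What pulls the other way? The forecaster argued that the proton should be moving onto the carboxylate as O5 approached, so the alcohol would act almost as an alkoxide. The acyl pyridinium was thought to be a strongly activated electrophile.

And the geometry? The forecaster expected substantial tetrahedral character at C8. It argued that the pyrrolidino donor would strengthen the C8-N1 bond, so the transition state should come at the stage of oxygen addition and not late in expulsion. The C8-N1 bond should then be stretched only moderately. The forming O5-C8 bond should be long but well developed, and the groups around O5 should keep it from closing further.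

Now turn to the calculation. The origin of both energies and geometries is OrbMol v2 (a neural network potential). The potential imitates ωB97M-V/def2-TZVPD. A small network taught on like steps at the potential's target DFT level adjusted the electronic energies and left the geometries unchanged. One convention goes with it: the zero is the minimum on the reactant side, in gas-phase electronic energy; in that minimum the molecules form a single complex.

How high is the climb? This step shows a barrier that comes to 16.4 kcal/mol. The blind guess of 15.0 kcal/mol for the barrier turned out 1.4 kcal/mol too low. For the energy balance of the step, you have a reaction energy of -13.7 kcal/mol from the first minimum to the last, where the products remain together as one complex. The barrier starts from a single conformer and arrangement of the partners, and a lower one may exist.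

What about the proton, H5? On the alcohol side, the calculation places O5-H5 at 0.99 Å at the start of the path and O5-H5 at 1.43 Å in the transition structure. On the carboxylate side stand H5-O3 at 1.07 Å in the transition structure and H5-O3 at 0.98 Å at the product end of the path.

You can also read these bonds another way. The bond orders are Wiberg values, from GFN2-xTB. Around the proton, you find a bond order of 0.19 for O5-H5 at the transition state and a bond order of 0.63 for H5-O3. And around the carbonyl carbon? There the calculation reports a bond order of 0.77 for C8-N1 and a bond order of 0.45 for O5-C8.

Now take the bond to the pyridine nitrogen. The optimised structures have C8-N1 of length 1.46 Å at the path's start, then C8-N1 at 1.56 Å in the transition structure. The forecast of 1.65 Å for C8-N1 came out 0.09 Å too long.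

And the new bond from O5? The computed geometries give O5-C8 measuring 1.35 Å at the path's end and O5-C8 at 1.84 Å at the transition state. The forecast of 1.75 Å for O5-C8 was 0.09 Å too short. Electronic energies contain no zero-point energy, and a hydrogen moves in this step. At the end of this path the pyridine has left the carbon; a shallow tetrahedral adduct on the way is not ruled out at the reference level.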